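A: In `C[C@@H:5]1[C:8](=O)[CH:9]=[C:7]1C1CC1>>C/[CH:5]=[C:7](/C1CC1)[CH:9]=[C:8]=O`, which bonds change, and how high is the barrier?

B: Begin with what sits on the atoms. C5 carries a methyl group and a hydrogen. C7 carries a cyclopropyl group, C9 carries a hydrogen, and C8 is the carbonyl carbon. The ring of the reactant has four atoms. As drawn, from left to right, this step is an electrocyclic ring opening of a cyclobutenone to a vinylketene.

Now read the bonds off the two drawings. C8-C5 breaks. C7-C5 rises to a double bond, C8-C9 rises to a double bond, and C9-C7 drops to a single bond. The methyl group stays on C5 and the cyclopropyl group stays on C7. That leaves the open questions. How long is the breaking bond at the transition state? How far have the ring bonds moved there? How high is the climb, and where does the step end?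

Charges are IAO charges and bond orders are Wiberg bond orders in the IAO basis, at B3LYP-D3(BJ)/def2-SVP. Take the breaking bond: the optimised structures have C8-C5 at 1.57 Å at the reactant end of the path and C8-C5 at 2.10 Å at the transition state. What remains of that bond? The saddle point has a bond order of 0.42 for C8-C5, and C8-C5 has covered 57% of the way to its product bond order. Around the ring, the same structure has a bond order of 1.37 for C8-C9, a bond order of 1.31 for C7-C5 and a bond order of 1.33 for C9-C7.

Do the two ends of the breaking bond pick up charge as they part? The reactant carries 0.37 e on C8 at the reactant end of the path and -0.15 e on C5. The saddle point carries 0.40 e on C8 at the transition state and -0.21 e on C5.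

Where on the path does this structure stand? The saddle point is central. Is there any stop along the way? The path has a single stage.

Now the energy. Unless something else is named, an energy here is an electronic energy at ωB97M-V/def2-TZVP on geometries from B3LYP-D3(BJ)/def2-SVP in the gas phase and a barrier is counted from the minimum at the reactant end of the path. How high is the climb, and how does it vary with the functional? Keeping the structures of the saddle point and of the minima on both sides as B3LYP-D3(BJ)/def2-SVP gave them, the barrier in electronic energy above the minimum at the reactant end of the path in the gas phase is 28.4 kcal/mol at B3LYP-D3(BJ)/def2-SVP, 30.4 kcal/mol at M06-2X/def2-TZVP, 31.2 kcal/mol at PBE0-D3(BJ)/def2-SVP, 33.4 kcal/mol at ωB97X-D/def2-SVP and 31.3 kcal/mol at ωB97M-V/def2-TZVP. And with a polar continuum around the molecule? Going from the gas phase to the SMD (solvation model based on density) continuum model of acetonitrile at B3LYP-D3(BJ)/def2-SVP, in electronic energy, raises the barrier, counted from the reactant at its lowest located minimum, by 2.3 kcal/mol. Where does the step end? The path closes with a 2.1 kcal/mol reaction energy in electronic energy between the minima at the two ends of the path at ωB97M-V/def2-TZVP//B3LYP-D3(BJ)/def2-SVP in the gas phase.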